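`C[C@@H:1]1[C:9](c2ccc(Cl)cc2)=[CH:3][CH2:6][S:4]1(=O)=O`

Two bonds have to break, C1-S4 and C6-S4, and both join a ring carbon to S4. The step as drawn is `C[C@@H:1]1[C:9](c2ccc(Cl)cc2)=[CH:3][CH2:6][S:4]1(=O)=O>>C/[CH:1]=[C:9](/c1ccc(Cl)cc1)[CH:3]=[CH2:6].O=[S:4]=O`. As drawn, from left to right, this step is a cheletropic loss of sulfur dioxide from a 3-sulfolene to a diene. The reactant holds a five-membered ring of four carbons and one sulfur, and the sulfur carries two oxygens. Going round the ring, S4 is bonded to C1, C1 to C9, C9 to C3, C3 to C6, and C6 back to S4. C1 bears a methyl group and one hydrogen, C9 bears the chlorophenyl ring, C3 bears one hydrogen, and C6 is a methylene carbon. The two breaking bonds are therefore different as drawn: one ends at a carbon with a methyl group, the other at a methylene carbon. Both of them end at S4, so the sulfur leaves as one unit with its two oxygens, as `O=S=O`. C1 and C6 become the two ends of an open chain of four carbons. C9-C3 drops to a single bond, while C1-C9 rises to a double bond and C3-C6 rises to a double bond. The diene `[CH2:6]=[CH:3]/[C:9](=[CH:1]\C)c1ccc(Cl)cc1` carries the methyl group on C1 and the chlorophenyl ring on C9.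

The bond orders are of Wiberg's kind, in the IAO basis. Barriers are counted from the minimum at the reactant end of the path; unless something else is named they are given in electronic energy, in the gas phase, at B3LYP-D3(BJ)/def2-SVP. Do C1-S4 and C6-S4 change together, or one after the other? Along the path C6-S4 changes before C1-S4. C6-S4 is half changed at 41% of the stretch of the path in which the bonds change, and C1-S4 is half changed at 56% of that stretch. Attention now goes to S4 and its two ring neighbours, C1 and C6. 50% into the stretch of the path in which the bonds change, the electronic energy at B3LYP-D3(BJ)/def2-SVP in the gas phase stands at 23.6 kcal/mol above the minimum at the reactant end of the path; C1-S4 is 2.14 Å long (bond order 0.45), C6-S4 is 2.48 Å long (0.28). Where does the transition state lie? The transition state lies at 52% of the stretch of the path in which the bonds change. Judged by how far the bond changes have come, the transition state is central, and C6-S4 is further along than C1-S4 at the transition state. How high does the path climb? The calculation gives a 23.7 kcal/mol barrier in electronic energy above the minimum at the reactant end of the path at B3LYP-D3(BJ)/def2-SVP in the gas phase. Beside it stands a 38.3 kcal/mol barrier in electronic energy above the minimum at the reactant end of the path at ωB97M-V/def2-TZVP//B3LYP-D3(BJ)/def2-SVP in the gas phase. The path runs in one stage. Past the saddle point, the atoms to watch remain C1 and C6, each in its distance from S4. 98% into the stretch of the path in which the bonds change, the electronic energy at B3LYP-D3(BJ)/def2-SVP in the gas phase stands at 12.9 kcal/mol above the minimum at the reactant end of the path; C1-S4 is 2.70 Å long (bond order 0.09), C6-S4 is 2.92 Å long (0.04). At 98% of that stretch the path is not yet at its end: the energy there lies 10.0 kcal/mol above the minimum at the product end of the path. For the whole step the calculation finds a 2.9 kcal/mol reaction energy in electronic energy between the minima at the two ends of the path at B3LYP-D3(BJ)/def2-SVP in the gas phase. B3LYP-D3(BJ)/def2-SVP puts this step's reaction energy too low: on the same geometries ωB97M-V/def2-TZVP gives +16.1 kcal/mol.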